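In the reaction `CO[C:9]1=[C:4](OC)[CH2:3][S:1](=O)(=O)[CH2:6]1>>CO[C:9]([C:4](OC)=[CH2:3])=[CH2:6].O=[S:1]=O`, which bonds change, and what barrier does the calculation give for this step?

Two methoxy groups sit on the carbons C4 and C9, one on each, and these two carbons share the only carbon-carbon double bond of the reactant. Next to them stand the methylene carbons C3 and C6, each carrying two hydrogens and each bonded to the sulfur atom S1, which bears two oxygens. As drawn, from left to right, this step is a cheletropic loss of sulfur dioxide from a 3-sulfolene to a diene.

The reactant `CO[C:9]1=[C:4](OC)[CH2:3][S:1](=O)(=O)[CH2:6]1` is a five-membered ring, and read round the ring its atoms run S1, C3, C4, C9, C6. S1 is the one atom in that ring that is not carbon. On the sulfur side, C3-S1 breaks and C6-S1 breaks in the same step, so the ring opens at both of its bonds to sulfur. S1 comes away with its two oxygens as `O=S=O` and holds no bond to carbon. On the carbon side, C3-C4 rises to a double bond, C9-C6 rises to a double bond, and C4-C9 drops to a single bond. What is new in the diene `[CH2:6]=[C:9](OC)[C:4](=[CH2:3])OC` is this pair of carbon-carbon double bonds at the methylene ends: C3 and C6 now bear no sulfur, and C4 and C9 each keep a methoxy group. The carbon-hydrogen bonds, the carbon-oxygen bonds of the methoxy groups and the sulfur-oxygen bonds are drawn alike on both sides of the reaction.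

On geometries from B3LYP-D3(BJ)/def2-SVP throughout: electronic energies in the gas phase, with barriers from the reactant at its lowest located minimum. From B3LYP/def2-SVP to B3LYP-D3(BJ)/def2-SVP this step's barrier goes from 19.1 kcal/mol to 19.6 kcal/mol: by +0.5 kcal/mol. For that change the class's median is 0.0 kcal/mol over 477 steps computed alike; eight of ten lie between -1.0 kcal/mol and +1.1 kcal/mol; this step lies inside that span. Between B3LYP/def2-SVP and B3LYP-D3(BJ)/def2-SVP the class's median move is small, 0.0 kcal/mol: on a next step of this class computed alike it is the allowance that counts: 1.1 kcal/mol around the barrier at B3LYP/def2-SVP with the median added, as in eight of ten or more of these steps. Held against this step: the sum, 19.1 kcal/mol, lies 0.5 kcal/mol from the barrier at B3LYP-D3(BJ)/def2-SVP, 19.6 kcal/mol: inside the allowance. On the same geometries the more reliable ωB97M-V/def2-TZVP gives this step a barrier of 32.2 kcal/mol.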